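In `C/C=[C:2](C)/[C:7](=[CH:6]/N)[NH2:8]>>C/C=[C:2](\C)[CH:6](N)[C-:7]=[NH2+:8]`, one carbon-carbon bond is made and another is broken. C2-C6 forms. C7-C2 breaks. By its class are meant the steps of two public data sets, computed anew, that share its pattern of bonds formed, broken and changed in order between the same elements. The reactant, `C/C=[C:2](C)/[C:7]([NH2:8])=[CH:6]/N`, is an open-chain diene that carries two amino groups. One of its carbon-carbon double bonds is C7-C6. The other joins C2 to an unlabelled methine carbon that bears a methyl group, and C2 carries a further methyl group of its own. The single bond C7-C2 links the two alkene units. C7 bears N8 as an amino group, while C6 bears one hydrogen and the other amino group, drawn on the same side of C7-C6 as N8. The whole alkenyl fragment built on C2 changes its point of attachment: it leaves C7 and bonds to the neighbouring carbon C6. In the same step, C7-C6 drops to a single bond and C7-N8 rises to a double bond. No hydrogen changes its place, and both nitrogen atoms keep the atoms they bear. At the saddle point, C2, C6 and C7 form a ring of three atoms, and C7-N8 lies outside it. In the product, `C/C=[C:2](\C)[CH:6](N)[C-:7]=[NH2+:8]`, C6 is a saturated carbon bearing its hydrogen, its amino group, C2 and C7. C7 has two neighbours, C6 and N8, and carries a formal negative charge, while N8 carries a formal positive charge. The methyl group on the methine carbon is drawn trans to C7 in the reactant and trans to C6 in the product. Geometries from B3LYP-D3(BJ)/def2-SVP; on them electronic energies in the gas phase, barriers from the minimum at the reactant end of the path. At B3LYP/def2-SVP this step's barrier is 61.7 kcal/mol, at B3LYP-D3(BJ)/def2-SVP 61.7 kcal/mol: a move by 0.0 kcal/mol. The 116 steps of its class computed alike show -0.1 kcal/mol in the median for that change, eight of ten between -0.6 kcal/mol and +0.3 kcal/mol: this step lies inside that span. The class's median move, -0.1 kcal/mol, is small: what counts on a next step of this class computed alike is the allowance: the barrier at B3LYP/def2-SVP with the median added came within 0.5 kcal/mol of the barrier at B3LYP-D3(BJ)/def2-SVP in eight of ten or more of these steps. This step's own sum, 61.6 kcal/mol, misses its barrier at B3LYP-D3(BJ)/def2-SVP by 0.1 kcal/mol: within the allowance; with nothing added the two barriers lie 0.0 kcal/mol apart; this step is one of the 116 steps counted.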